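`C[C:7]#[N+:5][CH-:3]/[C:10](C)=[C:8](/c1c(F)c(F)c(F)c(F)c1F)[CH3:2]`

H2-C2 has to break and H2-C7 has to form in `C[C:7]#[N+:5][CH-:3]/[C:10](C)=[C:8](/c1c(F)c(F)c(F)c(F)c1F)[CH3:2]>>C/[CH:7]=[N:5]/[CH:3]=[C:10](/C)[C:8](c1c(F)c(F)c(F)c(F)c1F)=[CH2:2]`: what else changes along the chain from C2 to C7, and what is the barrier of the step?

The step drawn here, read from left to right, is a [1,6] shift of hydrogen from a methyl group, cis to the dipole on the far carbon of the vinyl group, to the nitrile carbon of a C-vinyl nitrile ylide, giving a 2-azatriene.

In the reactant, C7 carries a methyl group and a triple bond to N5, which bears the formal positive charge. N5 is joined by a single bond to C3, which bears one hydrogen and the formal negative charge. C3 is joined by a single bond to C10, and C10 carries a methyl group and a double bond to C8. C8 carries the pentafluorophenyl ring and C2, a methyl carbon with three hydrogens, H2 among them. The chain C2, C8, C10, C3, N5, C7 links the carbon that gives up H2 to the carbon that receives it. In the same step, C2-C8 rises to a double bond, C8-C10 drops to a single bond, and C10-C3 rises to a double bond. The product carries no formal charges; C2 is a methylene end, and C7 bears the former H2 and a double bond to N5 beside its methyl group.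

B3LYP-D3(BJ)/def2-SVP, gas phase, for energies, geometries and harmonic frequencies alike; in this class one molecule passes through the saddle point, and both barriers count from the reactant at its lowest located minimum. The zero-point energy is the vibrational energy left at absolute zero; the saddle point's share less the starting point's is added to the electronic barrier. -2.3 kcal/mol: that is the correction of this step, whose barrier is 12.4 kcal/mol in electronic energy and 10.1 kcal/mol with zero-point energy. In the 166 steps counted for this class the median correction is -2.2 kcal/mol, four in five from -2.5 kcal/mol to -2.0 kcal/mol; this step's correction lies inside that range. With 2.2 kcal/mol taken off, the electronic barrier met the barrier with zero-point energy within 0.3 kcal/mol in at least four of five counted steps; the same serves for a further step of the class. Here: 10.2 kcal/mol with the median correction, 10.1 kcal/mol by the calculation: 0.1 kcal/mol apart, inside the margin.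

How often such an estimate holds was counted on some computed cases of the class; for further cases it may hold less often.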